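Note to self, on one extrusion of carbon monoxide, forecast first. The forecaster could see the drawn structures, the bonds that change, the level and the medium; it could see nothing of the calculation's numbers.

The step as drawn: `CC(C)C[C:7]1=[CH:9][CH2:2][C:5](=[O:8])[C@H:6]1C>>CC(C)C/[C:7]([CH:9]=[CH2:2])=[CH:6]/C.[C-:5]#[O+:8]`. Reading the left side, C5 is the carbonyl carbon of a five-membered ring, with O8 on it and C2 and C6 as its two ring neighbours. C2 is a bare methylene and is joined to C9. C9 is double-bonded to C7, which bears the isobutyl group and closes the ring to C6. C6 bears a methyl group. On the right side, C5 and O8 have left as `[C-:5]#[O+:8]`, and the four remaining ring carbons form the open diene `[CH2:2]=[CH:9]/[C:7](=[CH:6]\C)CC(C)C`. So C2-C5 and C6-C5 break, C2-C9 rises to a double bond, C7-C6 rises to a double bond, and C9-C7 drops to a single bond.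

The step drawn here, read from left to right, is a cheletropic loss of carbon monoxide from a cyclic ketone to a diene.

The forecaster mistakenly reasoned that carbon monoxide would give back no large bonding compensation, when in fact its triple bond is much stronger than the ketone's carbonyl double bond. It wrongly expected only the gain of conjugation in the diene in return for the two bonds lost, though the step also gains a π bond in the diene and another in carbon monoxide. The forecaster concluded that the step should be thermally demanding. On the lengths, the forecaster reasoned that C6-C5 should be the weaker bond of the pair because of the methyl group on C6. It expected that group to stabilise the stretching of that bond. It expected C6-C5 to be stretched further than C2-C5 at the transition state. The forecaster argued that two bonds would have to lengthen before the diene conjugation and the triple bond of carbon monoxide could develop. It assumed a strongly endothermic step. The forecaster concluded that the transition state should be late.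

Now the calculation, and the height of the climb comes first. What follows is electronic energy at ωB97M-V/def2-TZVP on geometries from B3LYP-D3(BJ)/def2-SVP in the gas phase wherever nothing else is named, with each barrier counted from the minimum at the reactant end of the path. With the saddle point and the minima on both sides kept as optimised at B3LYP-D3(BJ)/def2-SVP, the barrier in electronic energy above the minimum at the reactant end of the path in the gas phase comes to 56.2 kcal/mol at B3LYP-D3(BJ)/def2-SVP, 63.5 kcal/mol at PBE0-D3(BJ)/def2-SVP, 61.7 kcal/mol at ωB97X-D/6-311+G(d,p), 61.3 kcal/mol at ωB97X-D/def2-TZVP and 59.0 kcal/mol at ωB97M-V/def2-TZVP. The blind forecast of 47.0 kcal/mol for the barrier in electronic energy above the minimum at the reactant end of the path at ωB97M-V/def2-TZVP//B3LYP-D3(BJ)/def2-SVP in the gas phase was 12.0 kcal/mol too low. Between the two ends of the path the calculation has a reaction energy of 26.0 kcal/mol in electronic energy between the minima at the two ends of the path at ωB97M-V/def2-TZVP//B3LYP-D3(BJ)/def2-SVP in the gas phase.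

Continuum media get a separate look. Going from the gas phase to a conductor-like polarizable continuum model of toluene at B3LYP-D3(BJ)/def2-SVP, in electronic energy, raises the barrier, counted from the reactant at its lowest located minimum, by 1.2 kcal/mol. Going from the gas phase to a conductor-like polarizable continuum model of acetonitrile at B3LYP-D3(BJ)/def2-SVP, in electronic energy, raises the barrier, counted from the reactant at its lowest located minimum, by 2.1 kcal/mol.

Next, a convention for the structural numbers. By bond order is meant the Wiberg bond order in the IAO basis, by charge the IAO charge, at B3LYP-D3(BJ)/def2-SVP.

What does the saddle point look like on the methylene side of the carbonyl carbon? The path opens with a C2-C5 distance of 1.53 Å at the reactant end of the path and reaches a C2-C5 distance of 2.22 Å at the transition state. The forecast of 2.10 Å for C2-C5 was 0.12 Å too short, which counts as a hit. On the side of the methyl group, the optimised structures have a C6-C5 distance of 1.54 Å at the reactant end of the path and a C6-C5 distance of 2.08 Å at the transition state. The forecast of 2.30 Å for C6-C5 was 0.22 Å too long. C2-C5 at the transition state, 2.22 Å, is longer than C6-C5, 2.08 Å. The forecast that C6-C5 would be stretched further than C2-C5 does not hold.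

Now the bonding at the saddle point, starting with the pair that breaks. The computed values are a bond order of 0.35 for C2-C5 at the transition state and a bond order of 0.42 for C6-C5. The departing carbonyl group shows a bond order of 2.25 for C5-O8. Its carbon carries 0.39 e on C5 at the reactant end of the path and 0.19 e on C5 at the transition state. Along the chain of the coming diene the values are a bond order of 1.46 for C2-C9, a bond order of 1.34 for C7-C6 and a bond order of 1.39 for C9-C7.

What about the path as a whole? Along the path the bonds change in one stage, with a synchronicity of 0.94 at the transition state. Then the progress of each ring bond. C2-C5 has covered 64% of the way to its product bond order at the transition state. C6-C5 has covered 57% of the way to its product bond order. The two breaking bonds have made 60% of their change in bond order on average. The blind forecast that the transition state would be late holds: this is a late transition state.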